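Notes on this one, starting from the drawing and from what sits on and next to the reacting atoms: `C[C:4]1=[C:5](c2ccco2)[CH2:6][S:1](=O)(=O)[CH2:8]1>>C[C:4]([C:5](c1ccco1)=[CH2:6])=[CH2:8].O=[S:1]=O`.

As drawn, from left to right, this step is a cheletropic loss of sulfur dioxide from a 3-sulfolene to a diene.

The reactant is a five-membered ring of one sulfur and four carbons, read round as S1, C6, C5, C4, C8 and back to S1. S1 is a sulfone sulfur: it carries two oxo oxygens, and its other two bonds go to ring carbons. C6 and C8 are the methylene carbons on either side of it, each with two hydrogens. C4 and C5 are the alkene carbons, joined by the one double bond of the ring. The substituents sit there: C4 carries a methyl group, and C5 carries a furan ring, attached through the furan carbon next to the furan oxygen. C6 and C8 are therefore different positions: C6 is bonded to the furan-bearing carbon, C8 to the methyl-bearing carbon.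

Now the bonds. Two bonds break, C6-S1 and C8-S1. The other three changes are between carbons that are already bonded to each other: C6-C5 rises to a double bond, C4-C8 rises to a double bond, and C5-C4 drops to a single bond. The bonds to the methyl group and the furan ring stay as drawn, and the furan ring itself appears unchanged on both sides.

One molecule on the left, two on the right. New in the open-chain product `[CH2:8]=[C:4](C)[C:5](=[CH2:6])c1ccco1` are the two double bonds, which end in methylene groups at C6 and C8, with C5-C4 as the single bond between them. S1 now bears just its two oxygens, as sulfur dioxide `O=S=O`.

In this class one molecule passes through the saddle point; level, geometries and harmonic frequencies: B3LYP-D3(BJ)/def2-SVP; an ideal gas, 298.15 K, 1 atm; barriers count from the reactant at its lowest located minimum. The Gibbs free energy of activation is the electronic barrier plus the changes in zero-point energy and thermal enthalpy, plus the entropy term, which is minus the temperature times the change in entropy. This reaction's barrier: 22.2 kcal/mol in electronic energy, 20.5 kcal/mol in free energy; the correction is -1.7 kcal/mol. One molecule keeps its translation and nearly all its rotation: the entropy term alone comes to -0.1 kcal/mol. 488 reactions counted for the class: a median correction of -2.6 kcal/mol, four in five between -3.3 kcal/mol and -1.8 kcal/mol; here it lies over that range. A margin of 0.8 kcal/mol around the electronic barrier less 2.6 kcal/mol took in at least four in five of these reactions: keep it for a further reaction. What the median correction gives here, 19.6 kcal/mol, misses the computed 20.5 kcal/mol by 0.9 kcal/mol: outside the margin. With the geometries unchanged, a better level, ωB97M-V/def2-TZVP, gives this step an electronic barrier of 37.3 kcal/mol.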